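`O=C(c1ccoc1)[N:2]=[S@:9](c1ccccc1)[CH2:8][CH3:4]`

The sulfur S9 of `[CH3:4][CH2:8][S@:9](=[N:2]C(=O)c1ccoc1)c1ccccc1` bears a phenyl ring and an ethyl group, whose methylene carbon C8 is the atom bonded to S9. The nitrogen N2, drawn doubly bonded to S9, carries a carbonyl group that links it to a furan ring. The methyl carbon C4 stands next to C8 and has three hydrogens, one of which is named H4. The reaction as drawn is `O=C(c1ccoc1)[N:2]=[S@:9](c1ccccc1)[CH2:8][CH3:4]>>[CH2:4]=[CH2:8].O=C(c1ccoc1)[NH:2][S:9]c1ccccc1`. The step drawn here, read from left to right, is a syn elimination of a sulfilimine over five centres, the nitrogen taking the beta hydrogen, giving an alkene and a sulfenamide.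

The left side holds one molecule, a sulfilimine whose sulfur is drawn with a defined configuration. The right side holds two molecules. One is `[CH2:4]=[CH2:8]`, ethene, made of C4 and C8 with their remaining hydrogens. The other is `O=C([NH:2][S:9]c1ccccc1)c1ccoc1`, the sulfenamide, which keeps the furan ring, the carbonyl group and the phenyl ring. The five centres of the class are N2, S9, C8, C4 and H4.

One bond is new on the product side: H4-N2 forms, and the hydrogen taken from C4 now stands on the acyl-bearing nitrogen. Two bonds are gone: H4-C4 breaks, and C8-S9 breaks, which parts the two carbons from the sulfur. C4-C8 rises to a double bond. The link between sulfur and nitrogen, drawn double on the left, is drawn single on the right. S9 carries a stereo mark in the reactant and none in the sulfenamide.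

The geometries, the harmonic frequencies and the energies all come from one level, B3LYP-D3(BJ)/def2-SVP in the gas phase; each reaction energy is the difference between the separate, relaxed molecules of the two sides: what the product side has, less what the reactant side has; the class is one in which one molecule becomes two. For this step the calculation gives a reaction energy of 1.0 kcal/mol in electronic energy and of -1.7 kcal/mol with zero-point energy: its correction is -2.7 kcal/mol. Zero-point energy is what vibrations hold even at absolute zero; where one molecule splits, some of its vibrations turn into translation and rotation of the two parts, which takes from the product side's zero-point energy. Over 8,144 computed steps of every class in which one molecule becomes two (up to 24 non-hydrogen atoms), the middle one of the corrections is -3.8 kcal/mol; four in five stay between -5.0 kcal/mol and -2.4 kcal/mol; a step of an unknown class can go by this: take 3.8 kcal/mol off its electronic reaction energy, give or take 1.4 kcal/mol. Among 39 counted steps of this class the median correction is -2.9 kcal/mol; -3.1 kcal/mol to -2.3 kcal/mol holds four in five; this step lies inside that range. The finer rule puts the reaction energy with zero-point energy of a further step of the class at its electronic reaction energy less 2.9 kcal/mol, margin 0.6 kcal/mol (how far that range reaches from its median); it is the correction's spread that the margin measures: how accurate the reaction energy is at this level is another matter. On this step the coarser rule gives -2.8 kcal/mol against -1.7 kcal/mol computed: 1.1 kcal/mol apart, inside the coarser rule's margin of 1.4 kcal/mol. With the class known, 1.0 kcal/mol less 2.9 kcal/mol comes to -1.9 kcal/mol, which leaves 0.2 kcal/mol to the computed -1.7 kcal/mol, inside the class's margin of 0.6 kcal/mol; on this step the class's rule is the closer of the two. This step's electronic reaction energy is better taken from ωB97M-V/def2-TZVP, which on the same geometries gives +4.8 kcal/mol. With zero-point energy that makes +2.1 kcal/mol, which is uphill, not downhill.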